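`C[C:2](C#N)=[CH2:8].FC(F)(F)[C:10](=[O:4])[O:1][OH:7]>>C[C@@:2]1(C#N)[CH2:8][O:7]1.FC(F)(F)[C:10]([OH:4])=[O:1]`

`C[C:2](C)=[CH2:8].FC(F)(F)[C:10](=[O:4])[O:1][OH:7]>>C[C:2]1(C)[CH2:8][O:7]1.FC(F)(F)[C:10]([OH:4])=[O:1]`

Each of the two reactions drawn here, read from left to right, is an epoxidation of an alkene by a peracid (the Prilezhaev reaction).

What stays the same in both reactions is the oxidant and most of the alkene. The oxidant is trifluoroperacetic acid: C10 carries a trifluoromethyl group and the carbonyl oxygen O4, and it is joined to the peroxide oxygen O1, which is bonded to O7, and O7 holds H7. Each alkene has a methylene end, C8, double-bonded to C2, and C2 carries a methyl group. The bond changes are the same in the cyano member and the methyl member. C8-O7 and C2-O7 form, closing a three-membered ring. H7-O4 forms, while O7-H7 and O7-O1 break. C8-C2 drops to a single bond, O1-C10 rises to a double bond and C10-O4 drops to a single bond. The one change is the remaining group on C2: a cyano group in the cyano member, a second methyl group in the methyl member. That group stands directly on C2, one of the two alkene carbons that bond to O7. The cyano member gives an epoxide with methyl and cyano on C2; the methyl member gives one with two methyl groups on C2. The other product in both is trifluoroacetic acid, with the former H7 on O4.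

All barriers here are electronic energies in the gas phase; two barriers that lie 1.0 kcal/mol or less apart count as too close to call; either member's barrier starts from the separated molecules; the geometries come from B3LYP-D3(BJ)/def2-SVP for both levels.

The barriers at B3LYP-D3(BJ)/def2-SVP are 11.4 kcal/mol for the cyano member and 4.7 kcal/mol for the methyl member, a gap of 6.7 kcal/mol with the methyl member as the lower.

The cyano member's barrier stands at 12.7 kcal/mol and the methyl member's at 5.3 kcal/mol at B3LYP-D3(BJ)/def2-TZVP; the methyl member's is the lower by 7.4 kcal/mol.

Set against B3LYP-D3(BJ)/def2-SVP, B3LYP-D3(BJ)/def2-TZVP moves the cyano member's barrier by +1.3 kcal/mol and the methyl member's by +0.6 kcal/mol; with its sign, as the methyl member's barrier less the cyano member's, the gap reads -6.7 kcal/mol and then -7.4 kcal/mol: a move of 0.7 kcal/mol.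

For the 551 pairs counted in this class, which 404 reactions make up, the median size of a barrier's move is 1.8 kcal/mol, that of a gap's move 0.5 kcal/mol; 1.0 kcal/mol or less holds for eight of ten gaps; where the gap is called at B3LYP-D3(BJ)/def2-SVP, in 390 pairs, the order holds at B3LYP-D3(BJ)/def2-TZVP in 355, turns in none and is too close to call in 35; this pair is among those counted.

If a further pair of this class is in question, what the gap is at B3LYP-D3(BJ)/def2-SVP serves as the estimate at B3LYP-D3(BJ)/def2-TZVP, and 1.0 kcal/mol is what eight of ten keep within; a single barrier is another matter: its median move, 1.8 kcal/mol, is at least twice the gap's, 0.5 kcal/mol; these numbers are on the change of level alone, not on how true either level is.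

This pair's gap moves by 0.7 kcal/mol, within the 1.0 kcal/mol that eight of ten keep; the pair's order holds: the methyl member has the lower barrier at B3LYP-D3(BJ)/def2-SVP and at B3LYP-D3(BJ)/def2-TZVP.

How often such an estimate holds was counted on some computed cases of the class; for further cases it may hold less often.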